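`CC[S@@:1](=O)[O:6][CH2:5][C:2]#[C:8]c1cccc(F)c1`

The ring in which the bonds change has five atoms, S1, O6, C5, C2 and C8, and it stands in this reaction: `CC[S@@:1](=O)[O:6][CH2:5][C:2]#[C:8]c1cccc(F)c1>>CC[S:1](=O)(=[O:6])[C:8](c1cccc(F)c1)=[C:2]=[CH2:5]`. As drawn, from left to right, this step is a [2,3] rearrangement of a propargyl sulfinate to an allenyl sulfone.

Read the reactant along that ring. S1 carries an ethyl group and a terminal oxygen, and it is joined to O6. O6 is joined to the methylene carbon C5, C5 to the alkyne carbon C2, and C2 by a triple bond to C8, which bears the fluorophenyl group. In the product, S1 is bonded to C8, and C5 is the methylene end of the allene. So C8-S1 forms and C5-O6 breaks. As drawn, C2-C5 rises to a double bond, O6-S1 rises to a double bond, and the triple bond C8-C2 becomes a double bond.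

The drawing gives the bonds and leaves the timing open, so a sceptic wants numbers. One convention belongs here: the charges are IAO charges and the bond orders are of Wiberg's kind, in the IAO basis, at B3LYP-D3(BJ)/def2-SVP. Now the questions. What moves at the saddle point, how far has each bond come there, and does the path stop at an intermediate?

Start with the motion. The saddle point has a single imaginary frequency of 211i cm-1. Which bond carries that motion? Of the stretching of the two forming and breaking bonds in the imaginary mode, C5-O6 makes up 96%.

Next, the geometry. The optimised structure has C8-S1 at 1.94 Å and C5-O6 at 1.64 Å at the transition state. For comparison, the path also contains C5-O6 measuring 1.43 Å at the reactant end of the path and C8-S1 measuring 1.83 Å at the product end of the path.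

Lengths of two different bonds need a common scale, and bond order offers one. The calculation finds a C8-S1 bond order of 0.62 at the transition state and a C5-O6 bond order of 0.66. How much of each change does that represent? C8-S1 stands at 86% of its change in bond order, while C5-O6 stands at 30% of its change in bond order. At the transition state, C8-S1 is further along than C5-O6. Along the path C8-S1 changes before C5-O6.

Is that sequence split by an intermediate? Along the path the bonds change in one stage. Where between reactant and product does the saddle point lie? The two forming and breaking bonds have made 58% of their change in bond order on average at the transition state, and this is a central transition state.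

Does charge move at the two ends of the new bond? The sulfur atom carries 1.22 e on S1 at the reactant end of the path, against 1.66 e on S1 at the transition state. Its partner has -0.04 e on C8 at the reactant end of the path, against -0.20 e on C8 at the transition state.

Only the energies remain. The level is ωB97M-V/def2-TZVP//B3LYP-D3(BJ)/def2-SVP in the gas phase, the energies are given in electronic energy and a barrier is counted from the reactant at its lowest located minimum, unless something else is named. How high is the climb? The calculation gives a barrier of 27.6 kcal/mol at ωB97M-V/def2-TZVP//B3LYP-D3(BJ)/def2-SVP in the gas phase, in electronic energy, above the reactant at its lowest located minimum. And where does the step end? For the allenyl sulfone `C=C=C(c1cccc(F)c1)S(=O)(=O)CC`, the computed result is a -11.6 kcal/mol reaction energy at ωB97M-V/def2-TZVP//B3LYP-D3(BJ)/def2-SVP in the gas phase, in electronic energy, between the reactant and the product, each at its lowest located minimum.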